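The forecaster thought of a methyl group that would have to bridge two atoms inside a four-membered arrangement. It reasoned that overlap in such an arrangement would be poor, and that the migrating carbon could not invert cleanly. The forecaster argued that a good part of two sigma bonds would have to be given up before anything new could pay for them. It thought that the nitroso group might help a little in receiving the methyl group, and that the hydroxyl group might support the developing imine character. The forecaster judged that the ethyl group would offer no stabilisation to the migrating carbon, so it expected a very costly step. Both breaking bonds should be stretched at the saddle point, the forecaster reasoned, and the new bond would be only partly made. The forecaster concluded that the transition state should be central.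

What can be read from the drawing alone? The reactant is `O=[N:5][N:9](O)[CH2:3][CH3:4]`. N9 carries the hydroxyl group, the nitroso nitrogen N5 and the methylene carbon C3, and C3 carries the methyl carbon C4. The products are `O[N:9]=[CH2:3]` and `O=[N:5][CH3:4]`. So C3-C4 breaks, N9-N5 breaks, C4-N5 forms, and C3-N9 rises to a double bond. The four atoms C3, C4, N5 and N9 make up the ring of the transition state.

What has to be known next is the geometry of that ring. The calculation gives C4-N5 at 2.22 Å and C3-C4 at 2.20 Å and N9-N5 at 2.08 Å at the transition state.

A distance alone says nothing on how much bonding is left, and a definition is needed here: the charges are IAO charges and the bond orders are of Wiberg's kind, in the IAO basis, at B3LYP-D3(BJ)/def2-SVP on the data set's geometries. With that in hand, the calculation gives a C3-C4 bond order of 0.40 at the transition state and an N9-N5 bond order of 0.35. The forming contact shows a C4-N5 bond order of 0.40, and the bond that becomes the oxime double bond shows a C3-N9 bond order of 1.41. How much of each change is that? On the methyl carbon's old bond, C3-C4 has made 60% of its change in bond order. On the nitrogen-nitrogen bond, N9-N5 has made 73% of its change in bond order. On the new bond, C4-N5 has made 37% of its change in bond order. On the ring as a whole, the three forming and breaking bonds have made 57% of their change in bond order on average, and the calculation gives a synchronicity of 0.83 at the transition state. Where does the charge sit? The migrating carbon bears a charge of -0.48 e on C4 at the transition state, and its new partner bears a charge of 0.18 e on N5.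

Only now does the height come into question, and a sceptic asks what kind of number it is. The convention is this: unless something else is named, an energy here is an electronic energy at B3LYP-D3/TZVP in the gas phase, and a barrier is counted from the reactant as the data set optimised it on its own. The RGD1 data set reports no path followed from this saddle point at a DFT level; it assigned the saddle point to this reaction with a trained classifier; the energies, at B3LYP-D3/TZVP, are the set's own, and the bond orders and charges are ours, at B3LYP-D3(BJ)/def2-SVP on the set's geometries. The calculation then gives a 72.9 kcal/mol barrier in electronic energy at B3LYP-D3/TZVP in the gas phase (above the reactant as the data set optimised it on its own). For the balance between the two sides it gives a reaction energy of 26.8 kcal/mol in electronic energy at B3LYP-D3/TZVP in the gas phase (between the molecules of the two sides, each as the data set optimised it on its own). For the back reaction it gives a reverse barrier of 46.1 kcal/mol in electronic energy at B3LYP-D3/TZVP in the gas phase (above the separate products, each as the data set optimised it on its own).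

There remain the four items, one by one. On the height: the blind forecast of 60.0 kcal/mol for the barrier in electronic energy at B3LYP-D3/TZVP in the gas phase (above the reactant as the data set optimised it on its own) lies 12.9 kcal/mol under the calculated value. On the carbon-carbon distance: the blind forecast of 2.15 Å for C3-C4 at the transition state is 0.05 Å shorter than the calculated value and counts as a hit. On the nitrogen-nitrogen distance: the forecast of 1.95 Å for N9-N5 is 0.13 Å shorter than the calculated value and counts as a hit. On the position of the saddle point: the blind forecast that the transition state would be central holds: the transition state is central.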